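Two bonds have to break in `CC(=O)[C:4]1=[CH:1][C@H:3](c2ccccc2)[N:7]=[N:2][CH2:5]1>>CC(=O)[C:4](/[CH:1]=[CH:3]/c1ccccc1)=[CH2:5].[N:7]#[N:2]`, C3-N7 and C5-N2, and no bond forms between atoms that were apart at the start; N2 and N7 leave the ring as a molecule of dinitrogen. The reactant is a six-membered ring of four carbons and two adjacent nitrogens. It holds one carbon-carbon double bond and one nitrogen-nitrogen double bond, separated on each side by one saturated carbon. C3, next to N7, bears a phenyl group and one hydrogen and is the stereogenic centre of the molecule. C5, next to N2, is a methylene carbon joined to C4. C4 carries an acetyl group, attached through its carbonyl carbon, and C1, the other end of the ring double bond, carries one hydrogen. With the ring open, C1-C4 drops to a single bond, C3-C1 and C4-C5 each rise to a double bond, and N2-N7 rises to a triple bond. The organic product is an open-chain diene, in which C5 is a terminal methylene on C4 and the new double bond at C3 is drawn trans, the stereogenic centre gone. This reaction's class has a card (a summary in numbers, counted over reactions of one class), which rests on 42 reactions of our own computing; each is, as drawn, a retro-Diels-Alder loss of dinitrogen from a 3,6-dihydropyridazine to a diene; they all start from a 3,6-dihydropyridazine with groups beside nitrogen and on the double bond; where a reaction has more than one path, the card counts the one that forms the new stereogenic double bond in the (E) form. At ωB97M-V/def2-TZVP//B3LYP-D3(BJ)/def2-SVP in the gas phase, all energies are electronic; a barrier counts from the minimum at the reactant end of the path. The barriers on the card centre on a median of 12.5 kcal/mol and, for eight of ten, stay between 9.9 kcal/mol and 16.7 kcal/mol. On its own members, one left out at a time, the card's estimate errs by 2.3 kcal/mol on the mean and stays within two kcal/mol for 45% of them. For this reaction the estimate, the median of the other members, is 12.6 kcal/mol. This reaction's barrier from the calculation itself is 8.7 kcal/mol. This reaction's barrier falls under the lower end of the span of eight of ten of the card's barriers. Estimate and calculation lie 3.9 kcal/mol apart, the estimate too high; on the mean the card errs by 2.3 kcal/mol, so this miss is the larger. Of the two breaking bonds the card counts, in each reaction, the shorter and the longer; at the saddle point, the card has the shorter breaking bond (C5-N2 here) between 1.66 Å and 1.85 Å in eight of ten reactions and estimates 1.77 Å; calculated: 1.64 Å; the card has the longer breaking bond (C3-N7 here) between 1.85 Å and 1.96 Å in eight of ten reactions and estimates 1.89 Å; calculated: 1.92 Å.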